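On seeing the two structures, the forecaster thought of a cycloaddition in which a three-atom unit adds across an alkene. The drawn structures allow that much to be read directly. The reaction is `Br[C:2]#[N+:7][O-:9].COC(=O)[C:8](SC)=[CH2:5]>>COC(=O)[C@:8]1(SC)[C:2](Br)=[N:7][O:9][CH2:5]1`, and partner A is `[O-:9][N+:7]#[C:2]Br`, which bears C2, N7 and O9, and partner B is `[CH2:5]=[C:8](SC)C(=O)OC`, which bears C5 and C8. Two bonds form, C2-C8 and O9-C5, and none breaks. In the product the atoms C2, N7, O9, C5 and C8 make up a five-membered ring. C8 carries both the ester group and the methylthio group, whereas C5 is a plain methylene end.

The forecaster reasoned that the methylthio group would push electron density into the double bond from C8 while the ester group would pull it out. It expected C5 to be the electrophilic end of the alkene, and it expected O9 to engage that carbon readily. The forecaster thought that C2 would have the harder approach, since C8 bears two substituents, and that the carbon-carbon contact should therefore stay longer than the carbon-oxygen contact at the saddle point. For the barrier, the forecaster argued that this kind of dipole should be reactive, but that joining C2 to the carbon bearing the sulfur donor should cost something extra. As to the look of the saddle point, it expected a position roughly midway between the two sides.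

The geometry comes before any energy. At the saddle point, where the ester carbonyl group is s-cis to the reacting double bond beside it, the five reacting atoms form a ring, and the optimised structure has C2-C8 measuring 2.29 Å at the transition state. On this carbon-carbon distance, the forecast of 2.35 Å for C2-C8 came out 0.06 Å too long, which counts as a hit. The second contact appears as O9-C5 measuring 2.20 Å. The forecast of 2.20 Å for O9-C5 came out exactly right, which counts as a hit. For reference, the finished ring shows C2-C8 measuring 1.52 Å at the product end of the path and O9-C5 measuring 1.44 Å.

The course of the path is the next question. In the calculation the path runs in one stage, and along the path O9-C5 and C2-C8 change together.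

A word on convention is needed before the energies: unless something else is named, an energy here is an electronic energy at PBE0-D3(BJ)/def2-TZVP on geometries from B3LYP-D3(BJ)/def2-SVP in the gas phase, and a barrier is counted from the separated molecules. A decomposition of the climb is available at the level of the geometries, where the 18.0 kcal/mol of electronic energy to distort partner A, the 5.0 kcal/mol of electronic energy to distort partner B and the electronic interaction energy of -16.8 kcal/mol between them add up to the barrier of 6.2 kcal/mol in electronic energy above the separated molecules at B3LYP-D3(BJ)/def2-SVP in the gas phase. With the triple-zeta basis the same saddle point corresponds to a barrier of 9.7 kcal/mol in electronic energy above the separated molecules at PBE0-D3(BJ)/def2-TZVP//B3LYP-D3(BJ)/def2-SVP in the gas phase. Regarding that quantity, the blind forecast of 12.0 kcal/mol for the barrier in electronic energy above the separated molecules at PBE0-D3(BJ)/def2-TZVP//B3LYP-D3(BJ)/def2-SVP in the gas phase came out 2.3 kcal/mol too high. The ring closure as a whole comes with a reaction energy of -48.7 kcal/mol in electronic energy between the separate, relaxed molecules of the two sides at PBE0-D3(BJ)/def2-TZVP//B3LYP-D3(BJ)/def2-SVP in the gas phase.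

What remains is how much of the bonding change has taken place at the saddle point. Here by bond order is meant the Wiberg bond order in the IAO basis, by charge the IAO charge, at B3LYP-D3(BJ)/def2-SVP. The analysis assigns a bond order of 0.24 for C2-C8 at the transition state and a bond order of 0.27 for O9-C5. Among the bonds already present in the two partners, it finds a bond order of 2.07 for C2-N7, a bond order of 1.55 for C8-C5 and a bond order of 1.38 for O9-N7. Expressed as progress, the two forming bonds have made 27% of their change in bond order on average. Where the saddle point lies along the path: the blind forecast that the transition state would be central does not hold: the transition state is early.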